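First look at the drawing: `c1ccc([N+:1](=[CH2:4])[O-:3])cc1.C1C[CH:6]=[CH:5]1>>c1ccc([N:1]2[CH2:4][C@H:5]3CC[C@H:6]3[O:3]2)cc1`. The forecaster thought first of C4, and it reasoned that this unsubstituted carbon would be open to attack and would carry a large share of the orbital at that end of the dipole.

The step drawn here, read from left to right, is a 1,3-dipolar cycloaddition of a nitrone to an alkene. Partner A is `[CH2:4]=[N+:1]([O-:3])c1ccccc1`, which bears N1, O3 and C4, and partner B is `[CH:6]1=[CH:5]CC1`, which bears C5 and C6. On the drawing, C4 and O3 stand at the two ends of a three-atom chain, with N1 in the middle and a phenyl ring on N1. C5 and C6 are the two alkene carbons of a four-membered ring. Two bonds form, C4-C5 and O3-C6, so a five-membered ring closes onto the four-membered one. C5-C6 and C4-N1 each drop to a single bond.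

The forecaster expected the tight four-membered ring to help. Part of what that ring costs should come back as C5 and C6 move toward tetrahedral carbon. The addition should then give off more energy, and it should need a lower barrier than the same nitrone adding to an ordinary open alkene. The forecaster judged that neither partner was strongly polarized, so the two new bonds should grow fairly evenly. It reasoned that the carbon-carbon bond would still be somewhat shorter than the carbon-oxygen bond, and that the oxygen end would lag behind the open carbon. A fairly exothermic addition should have an early transition state, with both new bonds still long.

Now to the structure at the top of the path. The transition state that the calculation locates is endo, and its reacting atoms form a ring of five atoms. How far apart are the reacting ends there? The optimised structure has C4-C5 at 2.19 Å at the transition state. The forecast of 2.18 Å for C4-C5 proved 0.01 Å too short, which counts as a hit. At the oxygen end the geometry shows O3-C6 at 2.25 Å. The forecast of 2.30 Å for O3-C6 proved 0.05 Å too long, which counts as a hit. For scale, the computed product has C4-C5 at 1.53 Å at the product end of the path and O3-C6 at 1.43 Å.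

Distances are one measure, and bond orders are another. The bond orders are of Wiberg's kind, in the IAO basis and the charges are IAO charges, at B3LYP-D3(BJ)/def2-SVP. The two new bonds carry a C4-C5 bond order of 0.36 at the transition state and an O3-C6 bond order of 0.27. The bonds already present in the partners carry a C4-N1 bond order of 1.36, a C5-C6 bond order of 1.53 and an N1-O3 bond order of 1.22. C4-C5 has covered 36% of the way to its product bond order, and O3-C6 has covered 28% of the way to its product bond order. The two forming bonds have made 32% of their change in bond order on average. The blind forecast that the transition state would be early holds: this is an early transition state. The path has a single stage.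

What about electrons passing between the two molecules? Between the frontier orbitals, the gap from the HOMO of partner B to the LUMO of partner A at B3LYP-D3(BJ)/def2-SVP, 5.3 eV, is smaller than the gap from the HOMO of partner A to the LUMO of partner B at B3LYP-D3(BJ)/def2-SVP, 6.5 eV. At the saddle point the bookkeeping is simple: partner B has given up 0.05 e of charge at the transition state, and partner A has taken up 0.05 e of charge at the transition state.

That leaves the energies, which any chemist planning this step would ask about. What follows is electronic energy at B3LYP-D3(BJ)/def2-TZVP on geometries from B3LYP-D3(BJ)/def2-SVP in the gas phase, with each barrier counted from the complex of the two partners, wherever nothing else is named. Over the whole step the calculation arrives at a reaction energy of -33.2 kcal/mol in electronic energy between the minima at the two ends of the path at B3LYP-D3(BJ)/def2-TZVP//B3LYP-D3(BJ)/def2-SVP in the gas phase. Next comes the height of the climb from the complex, on one fixed set of structures. Keeping the structures of the saddle point and of the minima on both sides as B3LYP-D3(BJ)/def2-SVP gave them, the barrier in electronic energy above the complex of the two partners in the gas phase is 8.9 kcal/mol at B3LYP-D3(BJ)/def2-SVP, 11.2 kcal/mol at M06-2X/6-31G(d), 14.1 kcal/mol at M06-2X/def2-TZVP, 7.6 kcal/mol at PBE0-D3(BJ)/def2-SVP and 12.1 kcal/mol at B3LYP-D3(BJ)/def2-TZVP. The blind forecast of 15.5 kcal/mol for the barrier in electronic energy above the complex of the two partners at B3LYP-D3(BJ)/def2-TZVP//B3LYP-D3(BJ)/def2-SVP in the gas phase proved 3.4 kcal/mol too high.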